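`CS[C:7](=[S:6])[O:8][CH2:9][CH2:2]CC#N>>CS[C:7]([SH:6])=[O:8].N#CC[CH:2]=[CH2:9]`

`CS[C:7](=[S:6])[O:8][CH2:9][CH2:2]c1cccc(F)c1>>CS[C:7]([SH:6])=[O:8].Fc1cccc([CH:2]=[CH2:9])c1`

Taken from left to right as drawn, the one reaction is a Chugaev elimination and so is the other.

The cyanomethyl member and the 3-fluorophenyl member share their reacting core: on the left-hand side each is a single molecule in which C7 carries a methylthio group, S6 and O8, O8 is joined to C9, C9 to C2, and C2 carries H2. On the right-hand side each has two molecules. One is common to both members: the small sulfur compound holding C7, O8, S6, H2 and the methylthio group. The other is an alkene made of C2 and C9.

In both members, H2-S6 forms, H2-C2 breaks and C9-O8 breaks. C2-C9 rises to a double bond, O8-C7 rises to a double bond, and C7-S6 drops to a single bond.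

The one group that is changed stands directly on C2, an atom whose bonds change, on both sides of the arrow. In the cyanomethyl member it is a methylene carrying a cyano group, and that cyano group is one carbon removed from C2. In the 3-fluorophenyl member it is a benzene ring bonded to C2 through a ring carbon, with the fluorine at the meta position of that ring. On the right-hand side, the group is on the alkene carbon C2, and C9 is the bare methylene end.

Lower means further towards the negative; at 1.0 kcal/mol or less apart, two reaction energies are too close to call; reactants and products keep the structures optimised at B3LYP-D3(BJ)/def2-SVP, where their harmonic frequencies are computed as well; either member's reaction energy is a difference between the separate, relaxed molecules of the two sides: right-hand side less left-hand side; only the kind of energy changes; level and medium stay B3LYP-D3(BJ)/def2-SVP and the gas phase; in the zero-point-corrected energy each molecule's electronic energy is raised by the zero-point energy of its harmonic vibrations.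

Taken in electronic energy, the reaction energy is 16.0 kcal/mol in the cyanomethyl member's case and 13.9 kcal/mol in the 3-fluorophenyl member's; the two differ by 2.1 kcal/mol, with the 3-fluorophenyl member the lower.

In the zero-point-corrected energy, 10.6 kcal/mol is computed as the reaction energy of the cyanomethyl member, 8.7 kcal/mol as that of the 3-fluorophenyl member; the 3-fluorophenyl member's reaction energy is the lower of the two, by 1.9 kcal/mol.

Run the 3-fluorophenyl member's reaction forwards and the cyanomethyl member's backwards, on paper: the energy of that exchange is the 3-fluorophenyl member's reaction energy less the cyanomethyl member's.

From electronic energy to the zero-point-corrected energy, -5.4 kcal/mol is the shift of the cyanomethyl member's reaction energy and -5.2 kcal/mol that of the 3-fluorophenyl member's; the difference was -2.1 kcal/mol and becomes -1.9 kcal/mol: a change of 0.2 kcal/mol.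

Within the class (75 counted pairs from 92 reactions), the median sizes are 5.2 kcal/mol for the shift of a reaction energy and 0.2 kcal/mol for the change of a difference; in eight pairs out of ten the change stays at 0.4 kcal/mol or less; ranking is possible in electronic energy for 61 pairs: in the zero-point-corrected energy the ranking comes out the same in 60, opposite in none, too close to call in 1; this pair is part of that count.

For one more pair from the class, take the difference in the zero-point-corrected energy to be its value in electronic energy: within 0.4 kcal/mol of that value eight times out of ten; the lower member stays the lower in 60 of 61 pairs that can be ranked; the 0.2 kcal/mol of a difference compares with 5.2 kcal/mol for a reaction energy on its own: at least double; whether the harmonic treatment is right in itself, these counts do not say.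

Carried over unchanged, this pair's difference would be off by 0.2 kcal/mol, within the 0.4 kcal/mol allowed; the ranking is the same both times: the 3-fluorophenyl member lies lower in electronic energy and in the zero-point-corrected energy.

How often such an estimate holds was counted on some computed cases of the class; for further cases it may hold less often.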